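What can be read off the drawing before any number is asked for? The reactant `C[C@@H:4]1[C:6](=O)[NH:8][C@@H:5]1C` is a ring of four atoms: C4, C6, N8 and C5. C4 carries a methyl group and a hydrogen, and so does C5. C6 bears the carbonyl oxygen and is bonded to N8, which holds one hydrogen. The products are `C/[CH:4]=[CH:5]\C` and `O=[C:6]=[NH:8]`. To get there, C4-C6 breaks and C5-N8 breaks. C5-C4 rises to a double bond, and N8-C6 rises to a double bond. All four reacting atoms are the ring atoms themselves, so the transition state is a ring of four atoms.

What would one guess from this alone? The forecaster reasoned that a four-membered ring should come apart through a geometry in which the two breaking bonds are stretched unequally. It reasoned that stretching the carbon-nitrogen bond would leave negative charge on a nitrogen next to the carbonyl group and positive charge on a carbon with a methyl group. The forecaster thought that stretching the carbon-carbon bond would put negative charge on a plain secondary carbon, which it judged the poorer choice. It therefore expected the carbon-nitrogen bond to give way before the carbon-carbon bond. The forecaster argued that giving up two sigma bonds for two pi bonds should be costly, and it expected a demanding climb. It expected the transition state in the middle of the path. The forecaster assumed that no intermediate would appear, so it expected a single stage.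

Before any of this can be tested, two conventions have to be known. On the energies: energies are given in electronic energy at B3LYP-D3(BJ)/def2-SVP in the gas phase, unless something else is named, and a barrier is counted from the minimum at the reactant end of the path. On the bonds: by bond order is meant the Wiberg bond order in the IAO basis, by charge the IAO charge.

Where do the two breaking bonds stand on the way up? The calculation gives a point on the reactant side of the summit: 27% into the stretch of the path in which the bonds change, the electronic energy at B3LYP-D3(BJ)/def2-SVP in the gas phase stands at 35.6 kcal/mol above the minimum at the reactant end of the path; C4-C6 is 1.58 Å long (bond order 0.84), C5-N8 is 2.00 Å long (0.65).

The next thing to know is the height of the summit. The calculation gives a 49.2 kcal/mol barrier in electronic energy above the minimum at the reactant end of the path at B3LYP-D3(BJ)/def2-SVP in the gas phase. On the same geometries a second method gives a 51.8 kcal/mol barrier in electronic energy above the minimum at the reactant end of the path at ωB97M-V/def2-TZVP//B3LYP-D3(BJ)/def2-SVP in the gas phase. On the height, the blind forecast of 60.0 kcal/mol for the barrier in electronic energy above the minimum at the reactant end of the path at B3LYP-D3(BJ)/def2-SVP in the gas phase came out 10.8 kcal/mol too high.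

And where on the path is that summit? According to the calculation, the transition state lies at 59% of the stretch of the path in which the bonds change. On its position, the blind forecast that the transition state would be central does not hold: judged by how far the bond changes have come, the transition state is late.

What is left of the ring beyond the summit? The same two bonds are the ones to look at on the product side, where the calculation finds this: 76% into the stretch of the path in which the bonds change, the electronic energy at B3LYP-D3(BJ)/def2-SVP in the gas phase stands at 44.9 kcal/mol above the minimum at the reactant end of the path; C4-C6 is 2.03 Å long (bond order 0.27), C5-N8 is 2.38 Å long (0.05).

Do the two bonds change at the same pace? The calculation marks each bond's midpoint: C5-N8 reaches half of its change at 39% of the stretch of the path in which the bonds change, and C4-C6 reaches half of its change at 62% of that stretch. On the sequence, the blind forecast that C5-N8 would change before C4-C6 along the path holds: along the path C4-C6 lags behind C5-N8.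

One question remains: does the path pause anywhere between the two cleavages? On the shape of the path, the forecast that the path would run in one stage holds: the path runs in one stage.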